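At the reactant end of the path stand two molecules, with every bond as drawn on the left of `CC(=O)[N-:3][N+:2](C)=[CH2:8].C1COC([C:5]#[CH:6])O1>>CC(=O)[N:3]1[N:2](C)[CH2:8][CH:6]=[C:5]1C1OCCO1`. One partner is `[CH2:8]=[N+:2](C)[N-:3]C(C)=O`. In it N2 carries a methyl group and a formal positive charge and is doubly bonded to the methylene carbon C8, while the neighbouring N3 carries an acetyl group and a formal negative charge. The other partner, `[CH:6]#[C:5]C1OCCO1`, is an alkyne with a five-membered ring on one end, and two atoms of that ring are oxygen. That ring stands on C5, and C6 carries a hydrogen. The step drawn here, read from left to right, is a 1,3-dipolar cycloaddition of an azomethine imine to an alkyne.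

The right side of the drawing, `CC(=O)[N:3]1[C:5](C2OCCO2)=[CH:6][CH2:8][N:2]1C`, holds a five-membered ring with two adjacent nitrogen atoms. Two bonds form to make it: C8-C6 and N3-C5. C8-N2 drops to a single bond, and C6-C5 is drawn triple on the left and double on the right. The acetyl group stays on N3, the methyl group on N2 and the oxygen-containing ring on C5. C8 carries two hydrogens on both sides of the drawing, and C6 carries one.

Unless the sentence names something else, read every energy as electronic energy at B3LYP-D3(BJ)/def2-SVP in the gas phase and every barrier as measured from the complex of the two partners. By bond order is meant the Wiberg bond order in the IAO basis, by charge the IAO charge. Two pairs of atoms are the ones to watch on the climb: C8 with C6, and N3 with C5. At 24% of the stretch of the path in which the bonds change, the electronic energy at B3LYP-D3(BJ)/def2-SVP in the gas phase is 8.8 kcal/mol above the complex of the two partners, with C8-C6 at 2.37 Å (bond order 0.18), N3-C5 at 2.47 Å (0.14).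

Where does the transition state lie? The transition state lies at 34% of the stretch of the path in which the bonds change.

How high is it? The calculation finds a barrier that comes to 9.9 kcal/mol above the complex of the two partners, in electronic energy at B3LYP-D3(BJ)/def2-SVP in the gas phase. Beside it stands a barrier that comes to 12.9 kcal/mol above the complex of the two partners, in electronic energy at ωB97M-V/def2-TZVP//B3LYP-D3(BJ)/def2-SVP in the gas phase.

On the scale of bond orders, where does the transition state stand? Early or late is judged here by the bond orders: on average the two forming bonds have come 26% of their way at the transition state (early under 40%, late over 60%), which makes it early; the place on the way, in per cent of the stretch, is a second measure.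

Do C8-C6 and N3-C5 change together or one after the other? Along the path N3-C5 lags behind C8-C6. For each bond the calculation places the midpoint of its change: C8-C6 has made half of its change by 44% of the stretch of the path in which the bonds change, and N3-C5 has made half of its change by 62% of that stretch. The path has a single stage.

Beyond the saddle point, the same two pairs, C8 with C6 and N3 with C5, are worth a second look. At 99% of the stretch of the path in which the bonds change, the electronic energy at B3LYP-D3(BJ)/def2-SVP in the gas phase is 42.2 kcal/mol below the complex of the two partners, with C8-C6 at 1.53 Å (bond order 0.99), N3-C5 at 1.54 Å (0.98). The path goes on beyond the point at 99% of that stretch: the energy there is still 16.1 kcal/mol above the minimum at the product end of the path. The calculation gives a reaction energy of -58.3 kcal/mol between the minima at the two ends of the path, in electronic energy at B3LYP-D3(BJ)/def2-SVP in the gas phase.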